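`N#CC[N:8]=[N+:9]=[N-:7].C[C:1]#[C:5]C=O`

The bonds to be made are N8-C5 and N7-C1, and the bonds whose order changes as the aromatic ring forms are N8-N9, N9-N7 and C5-C1, all named by the labels of `N#CC[N:8]=[N+:9]=[N-:7].C[C:1]#[C:5]C=O>>C[c:1]1[n:7][n:9][n:8](CC#N)[c:5]1C=O`. As drawn, from left to right, this step is a 1,3-dipolar cycloaddition of an azide to an alkyne.

The azide, `N#CC[N:8]=[N+:9]=[N-:7]`, is a chain of three nitrogen atoms. N8 is the nitrogen bonded to carbon, and it bears a methylene group that carries a cyano group. N9 is the middle nitrogen, with a formal positive charge, and N7 is the end nitrogen, with a formal negative charge and no substituent. The alkyne, `C[C:1]#[C:5]C=O`, has its triple bond between C1 and C5. C1 bears a methyl group and C5 bears an aldehyde group, so each alkyne carbon carries one substituent and neither carries a hydrogen atom.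

The labels fix which end meets which carbon. N8, the substituted end of the azide, is joined to C5, the carbon with the aldehyde group. N7, the unsubstituted end, is joined to C1, the carbon with the methyl group. No bond of the cyano group or of the aldehyde group changes in the reaction as drawn.

The product, `C[c:1]1[n:7][n:9][n:8](CC#N)[c:5]1C=O`, holds a new five-membered ring, closed by the new bonds N8-C5 and N7-C1. In that ring N8 bears the methylene group with its cyano group, C5 the aldehyde group and C1 the methyl group, while N7 and N9 carry no substituent. C5-C1, a triple bond in the alkyne, and N9-N7, a double bond in the azide as drawn, are now both bonds of the ring, and the drawn product carries no formal charges.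

Both barriers are electronic energies in the gas phase, counted from the separated molecules, on geometries from B3LYP-D3(BJ)/def2-SVP. From M06-2X/def2-TZVP to ωB97M-V/def2-TZVP this step's barrier goes from 17.8 kcal/mol to 15.3 kcal/mol: by -2.5 kcal/mol. The 131 steps of its class computed alike show -2.7 kcal/mol in the median for that change, eight of ten between -3.2 kcal/mol and -2.3 kcal/mol: this step lies inside that span. For a next step of this class computed alike: add the class's median to the barrier at M06-2X/def2-TZVP and allow for 0.5 kcal/mol: in eight of ten or more of these steps the sum lay that near the barrier at ωB97M-V/def2-TZVP. On this step itself 17.8 kcal/mol with the median added gives 15.1 kcal/mol, 0.2 kcal/mol from the 15.3 kcal/mol at ωB97M-V/def2-TZVP: within that allowance; taken as it is, the barrier at M06-2X/def2-TZVP misses that at ωB97M-V/def2-TZVP by 2.5 kcal/mol; this step is one of the 131 steps counted.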